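Which bonds change in this step, and what does its barrier come to?

Start with the groups on and next to the reacting atoms in the reaction as drawn: `CS(=O)(=O)[C:8]([CH:7]=[CH2:3])=[CH2:6].O=C[C:1](Br)=[CH2:4]>>CS(=O)(=O)[C:8]1=[CH:7][CH2:3][CH2:4][C@@:1](Br)(C=O)[CH2:6]1`. As drawn, from left to right, this step is a Diels-Alder reaction.

The left-hand molecule, `[CH2:3]=[CH:7][C:8](=[CH2:6])S(C)(=O)=O`, is a diene with four carbons in a row: C6, C8, C7 and C3. Its one substituent is a methylsulfonyl group, which stands on C8, an inner carbon of the diene, and is bonded to it through sulfur. C7, the other inner carbon, carries one hydrogen. C6 and C3 are both methylene ends: C6 is bonded to C8, and C3 is bonded to C7.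

The right-hand molecule, `[CH2:4]=[C:1](Br)C=O`, is an alkene whose two carbons, C1 and C4, both react. C4 is a methylene end. C1 carries no hydrogen; its two substituents are a bromine atom and a formyl group.

Two new bonds form in this step. C3-C4 forms between the two methylene ends C3 and C4. C6-C1 forms between the diene end next to the sulfonyl-bearing carbon and the alkene carbon that bears bromine and the formyl group. C3-C7 and C8-C6 each drop to a single bond, and C4-C1 drops to a single bond as well. C7-C8 rises to a double bond.

At the saddle point the reacting atoms form a ring of six atoms; the shape there is exo, and the diene is s-cis.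

What is new in the product, `CS(=O)(=O)[C:8]1=[CH:7][CH2:3][CH2:4][C@@:1](Br)(C=O)[CH2:6]1`, is a six-membered carbon ring with the sulfonyl group on its double bond, and C1 is now a stereocentre bearing the bromine atom and the formyl group.

Electronic energies in the gas phase, barriers from the separated molecules; both levels on geometries from B3LYP-D3(BJ)/def2-SVP. This step's barrier is 18.2 kcal/mol at B3LYP/def2-SVP and 7.1 kcal/mol at B3LYP-D3(BJ)/def2-SVP: it moves by -11.1 kcal/mol. Among the 3,831 steps of its class computed alike the median move is -10.5 kcal/mol; between -12.3 kcal/mol and -9.0 kcal/mol lie eight of ten: this step lies inside that span. Add the class's median to a barrier at B3LYP/def2-SVP: in eight of ten or more of these steps the sum lay within 1.8 kcal/mol of the barrier at B3LYP-D3(BJ)/def2-SVP; on a next step of the class allow for as much. This step's own sum, 7.7 kcal/mol, misses its barrier at B3LYP-D3(BJ)/def2-SVP by 0.6 kcal/mol: within the allowance.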